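`CC(C)(N)[N:8]=[C:6]=O.C=[CH:9]C`

Start with the ring of four atoms at the saddle point, the ring in which the bonds change: C6, C9, H9 and N8. Which molecules do those atoms belong to? Here is the reaction as drawn: `CC(C)(N)[N:8]=[C:6]=O.C=[CH:9]C>>C=[C:9](C)[C:6](=O)[NH:8]C(C)(C)N`. A carbon-carbon bond forms, a hydrogen-nitrogen bond forms, a carbon-hydrogen bond breaks and a carbon-nitrogen double bond becomes a single bond: this step and the other members of its class, steps that start from two molecules, taken from a public data set and computed anew, share this pattern of bonds. The class takes in which changing bonds share an atom and leaves out all else in a structure; in size the members go up to 10 non-hydrogen atoms.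

Take the first molecule, `CC(C)(N)[N:8]=[C:6]=O`, an isocyanate. Count the neighbours of its reacting atoms. C6 has two, N8 and an oxygen atom, and it is double-bonded to both. N8 also has two, C6 and a saturated carbon. That saturated carbon bears no hydrogen: its four neighbours are N8, two methyl groups and an amino group.

And the second molecule? It is propene, `C=[CH:9]C`. C9 is its middle carbon, with three neighbours: a methylene end joined by a double bond, a methyl group, and the hydrogen H9.

Each molecule has two atoms in the ring: C6 and N8 from the isocyanate, C9 and H9 from propene. Which links among these four exist as drawn? You find two, N8-C6 and C9-H9, one in each molecule. The other two links are absent from the reactants.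

What has to change? C9-H9 breaks, and N8-H9 forms, a new bond to the isocyanate nitrogen. C6-C9 forms, the new bond between the two carbon skeletons. N8-C6 drops to a single bond.

What is new in the product, `C=[C:9](C)[C:6](=O)[NH:8]C(C)(C)N`? It is an amide: C9 now bears the carbonyl carbon C6 in the place of H9, and N8 now bears the former H9.

One level throughout, B3LYP-D3(BJ)/def2-SVP, geometries and harmonic frequencies included; 298.15 K, ideal gases at 1 atm each; in this class two molecules meet at the saddle point; each barrier is taken from the separated molecules. Zero-point energy, thermal enthalpy and entropy all change on the way up; the first two changes, and minus the temperature times the third, make the electronic barrier a free energy of activation. A correction of +11.1 kcal/mol leads from this step's barrier of 56.1 kcal/mol in electronic energy to 67.2 kcal/mol in free energy. The entropy term alone comes to +13.5 kcal/mol: at the saddle point two molecules move as one unit, and free motion has turned into vibration. 75 steps of the class are counted: their median correction is +9.0 kcal/mol, and four of five run from +7.4 kcal/mol to +11.2 kcal/mol; this step's correction lies inside that range. The rule to carry over: electronic barrier plus 9.0 kcal/mol gives the barrier in free energy, within 2.2 kcal/mol for at least four in five counted steps. Checked on this step itself: 65.1 kcal/mol from the rule, 67.2 kcal/mol from the calculation, a distance of 2.1 kcal/mol, inside the margin.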